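Look at the groups in `N#C[C:2](=[CH2:1])[CH-:9][N+:6]#[C:4]c1ccccc1>>N#C[C:2]1=[CH:9][N:6]=[C:4](c2ccccc2)[CH2:1]1`: a phenyl ring sits on C4, and a cyano group sits on C2, next to the methylene end C1. The step drawn here, read from left to right, is a 1,5-electrocyclisation of a C-vinyl nitrile ylide. What is the reactant? `[CH2:1]=[C:2](C#N)[CH-:9][N+:6]#[C:4]c1ccccc1` is an open chain of five atoms, running C1, C2, C9, N6, C4, with C1 double-bonded to C2 and C4 triple-bonded to N6. Where are the formal charges? You find the negative one on C9, which carries one hydrogen, and the positive one on N6. C4 carries no hydrogen, and C1 carries two. What is the product? `N#C[C:2]1=[CH:9][N:6]=[C:4](c2ccccc2)[CH2:1]1` is a neutral five-membered ring of four carbons and one nitrogen, N6. Which bond is new? C4-C1 forms and closes that ring. Which bonds are gone? No bond breaks. C2-C1 drops to a single bond, C9-C2 rises to a double bond, and C4-N6, triple on the left, is a double bond on the right. And the two groups? Both are substituents on the ring: you see the phenyl ring at one end of the new bond, and the cyano group on the ring atom bonded to its other end.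

The energies are electronic, in the gas phase; the geometries come from B3LYP-D3(BJ)/def2-SVP and stay the same at both levels; reaction energies are differences between the reactant and the product, each at its lowest located minimum. This step's reaction energy is -46.2 kcal/mol at B3LYP-D3(BJ)/def2-SVP and -53.2 kcal/mol at ωB97M-V/def2-TZVP: the reaction energy shifts by -7.0 kcal/mol. Among the 145 steps counted for this class, the same change of level shifts the reaction energy by -8.9 kcal/mol in the median, by -9.8 kcal/mol to -7.4 kcal/mol in eight of ten; this step is among those counted and lies over that span. As to a further step of the class, take 8.9 kcal/mol off its reaction energy at B3LYP-D3(BJ)/def2-SVP to estimate the one at ωB97M-V/def2-TZVP, with a margin of 1.5 kcal/mol (how far that span reaches from its median); the margin is on the shift between the two levels alone, not on how accurate either level is. On this step: -46.2 kcal/mol less 8.9 kcal/mol gives -55.1 kcal/mol, against -53.2 kcal/mol at ωB97M-V/def2-TZVP; the two values lie 1.9 kcal/mol apart, outside the margin; the rule aside, 7.0 kcal/mol separates the value at B3LYP-D3(BJ)/def2-SVP from the value at ωB97M-V/def2-TZVP.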